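Look at the two molecules before anything else. In `CC/[CH:9]=[N+:5](/C)[O-:6]` the carbon C9 carries an ethyl group and a hydrogen, the nitrogen N5 carries a methyl group and a formal positive charge, and the oxygen O6 holds the formal negative charge. In `C[C:3]([N+](=O)[O-])=[CH2:7]` the carbon C3 bears a methyl group and a nitro group, while C7 is a plain methylene end. What has to happen to reach `CC[C@H:9]1[N:5](C)[O:6][CH2:7][C@:3]1(C)[N+](=O)[O-]`? The bond C9-C3 forms and the bond O6-C7 forms. The bond C9-N5 drops to a single bond, and C3-C7 drops to a single bond as well. At the saddle point the reacting atoms form a ring of five atoms, and the approach is endo. The saddle point and the minima on both sides of it were optimised at B3LYP-D3(BJ)/def2-SVP in the gas phase; each other level named below is a single point on those geometries.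

Now you can ask the questions. How high is the barrier at the level of the geometries? What does each other level make of it, and by how much does each differ from the starting value? A convention comes ahead of any energy: barriers are counted from the separated molecules; unless something else is named they are given in electronic energy, in the gas phase, at B3LYP-D3(BJ)/def2-SVP.

Start with the barriers themselves: on the geometries optimised at B3LYP-D3(BJ)/def2-SVP, the saddle point's and those of the minima on both sides, the barrier in electronic energy above the separated molecules in the gas phase comes to 3.6 kcal/mol at B3LYP-D3(BJ)/def2-SVP, 3.4 kcal/mol at B3LYP-D3(BJ)/6-31G(d), 8.7 kcal/mol at M06-2X/def2-TZVP, 2.1 kcal/mol at PBE0-D3(BJ)/def2-SVP, 7.3 kcal/mol at PBE0-D3(BJ)/def2-TZVP and 11.1 kcal/mol at ωB97X-D/def2-TZVP.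

And the reaction energy? At the geometry's own level you find a reaction energy in electronic energy between the separate, relaxed molecules of the two sides at B3LYP-D3(BJ)/def2-SVP in the gas phase that comes to -27.1 kcal/mol.

Now take the shifts, level by level, in the order just used. You begin with the change of basis set alone: set against B3LYP-D3(BJ)/def2-SVP, B3LYP-D3(BJ)/6-31G(d)//B3LYP-D3(BJ)/def2-SVP moves the barrier, counted from the separated molecules, by 0.2 kcal/mol, which counts as about the same, both in electronic energy in the gas phase. Next, set against B3LYP-D3(BJ)/def2-SVP, M06-2X/def2-TZVP//B3LYP-D3(BJ)/def2-SVP raises the barrier, counted from the separated molecules, by 5.1 kcal/mol, both in electronic energy in the gas phase. Then come two levels that share a functional. For the one, set against B3LYP-D3(BJ)/def2-SVP, PBE0-D3(BJ)/def2-SVP//B3LYP-D3(BJ)/def2-SVP lowers the barrier, counted from the separated molecules, by 1.5 kcal/mol, both in electronic energy in the gas phase. For the other, set against B3LYP-D3(BJ)/def2-SVP, PBE0-D3(BJ)/def2-TZVP//B3LYP-D3(BJ)/def2-SVP raises the barrier, counted from the separated molecules, by 3.7 kcal/mol, both in electronic energy in the gas phase. What remains is one level, and there, set against B3LYP-D3(BJ)/def2-SVP, ωB97X-D/def2-TZVP//B3LYP-D3(BJ)/def2-SVP raises the barrier, counted from the separated molecules, by 7.6 kcal/mol, both in electronic energy in the gas phase.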